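On the five-membered ring of the reaction `CC(=O)N[c:6]1o[cH:5][cH:1][cH:2]1.N#C[C:7](C#N)=[CH2:8]>>CC(=O)N[C@@:6]12O[C@@H:5]([CH:1]=[CH:2]1)[C:7](C#N)(C#N)[CH2:8]2`, C6 carries the acetamido nitrogen and C5 carries a hydrogen, and both are bonded to the ring oxygen. On the alkene, C7 carries two cyano groups and C8 is a methylene end. Two bonds form, C6-C8 and C5-C7, and the reacting atoms make a ring of six atoms at the transition state. C1-C2 rises to a double bond. C6-C2 drops to a single bond, C1-C5 drops to a single bond, and C8-C7 drops to a single bond. The ring oxygen then bridges C5 and C6 in the bicyclic product.

As drawn, from left to right, this step is a Diels-Alder reaction.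

The forecaster reasoned that the acetamido group on C6 would donate through its nitrogen lone pair and make C5 the most nucleophilic carbon of the ring. It reasoned that the two cyano groups would make C8 the electrophilic site. The forecaster concluded that these polarities would pair C5 with C8. A path pairing C5 with C7 should therefore have a barrier above that of the matched path. The forecaster reasoned that the ring would be a reluctant partner because its own stabilization would be lost. It expected the reaction to be only modestly downhill even with two new single bonds replacing two double bonds.

For the energies of this step, the level is ωB97M-V/def2-TZVP//B3LYP-D3(BJ)/def2-SVP in the gas phase and the energies are given in electronic energy, unless something else is named; a barrier is counted from the separated molecules. The calculation arrives at a barrier of 11.9 kcal/mol in electronic energy above the separated molecules at ωB97M-V/def2-TZVP//B3LYP-D3(BJ)/def2-SVP in the gas phase. The blind forecast of 14.0 kcal/mol for the barrier in electronic energy above the separated molecules at ωB97M-V/def2-TZVP//B3LYP-D3(BJ)/def2-SVP in the gas phase was 2.1 kcal/mol too high.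

The same saddle point presents a barrier of 22.2 kcal/mol in electronic energy above the complex of the two partners at ωB97M-V/def2-TZVP//B3LYP-D3(BJ)/def2-SVP in the gas phase. The structures were optimised at B3LYP-D3(BJ)/def2-SVP, and the two zeros can be compared there too. Counted from the complex of the two partners the barrier in electronic energy at B3LYP-D3(BJ)/def2-SVP in the gas phase is 13.0 kcal/mol higher than counted from the separated molecules. Keep basis-set superposition in mind: with a double-zeta basis, partners that sit close use each other's basis functions, so the complex and the saddle point both come out a few kcal/mol too low relative to the separated molecules.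

Next comes the level of theory. Keeping the structures of the saddle point and of the minima on both sides as B3LYP-D3(BJ)/def2-SVP gave them, the barrier in electronic energy above the separated molecules in the gas phase is 8.3 kcal/mol at B3LYP-D3(BJ)/def2-SVP, 7.0 kcal/mol at B3LYP-D3(BJ)/6-31G(d), 9.6 kcal/mol at M06-2X/6-31G(d), 11.6 kcal/mol at ωB97X-D/6-311+G(d,p) and 11.9 kcal/mol at ωB97M-V/def2-TZVP. Each entry also stands as a shift against the level of the geometries. In one direction, set against B3LYP-D3(BJ)/def2-SVP, B3LYP-D3(BJ)/6-31G(d)//B3LYP-D3(BJ)/def2-SVP lowers the barrier, counted from the separated molecules, by 1.3 kcal/mol, both in electronic energy in the gas phase. In the other direction, set against B3LYP-D3(BJ)/def2-SVP, M06-2X/6-31G(d)//B3LYP-D3(BJ)/def2-SVP raises the barrier, counted from the separated molecules, by 1.3 kcal/mol, both in electronic energy in the gas phase. Likewise, set against B3LYP-D3(BJ)/def2-SVP, ωB97X-D/6-311+G(d,p)//B3LYP-D3(BJ)/def2-SVP raises the barrier, counted from the separated molecules, by 3.3 kcal/mol, both in electronic energy in the gas phase.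

The step leads to the bicyclic product. The step carries a reaction energy in electronic energy between the separate, relaxed molecules of the two sides at ωB97M-V/def2-TZVP//B3LYP-D3(BJ)/def2-SVP in the gas phase that comes to -15.0 kcal/mol. The blind forecast of -20.0 kcal/mol for the reaction energy in electronic energy between the separate, relaxed molecules of the two sides at ωB97M-V/def2-TZVP//B3LYP-D3(BJ)/def2-SVP in the gas phase was 5.0 kcal/mol too low. The path shows a reaction energy in electronic energy between the minima at the two ends of the path at ωB97M-V/def2-TZVP//B3LYP-D3(BJ)/def2-SVP in the gas phase that comes to -4.7 kcal/mol. The geometry level yields a reaction energy in electronic energy between the minima at the two ends of the path at B3LYP-D3(BJ)/def2-SVP in the gas phase that comes to 5.0 kcal/mol.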